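Start with the drawing, since it is the one thing here that needs no calculation: `O=C(C(F)(F)F)[c:7]1[c:11]([O:9][CH2:2][CH:6]=[CH2:3])cc[cH:10][cH:1]1>>O=C(C(F)(F)F)[C@:7]1([CH2:3][CH:6]=[CH2:2])[C:11](=[O:9])C=C[CH:10]=[CH:1]1`. In the reactant, the ring carbon C7 bears the trifluoroacetyl group. Its neighbour C11 bears O9, and O9 carries the allyl chain through the methylene carbon C2, with C6 and the terminal carbon C3 beyond it. The other ring neighbour of C7 is C1, which carries a hydrogen.

What has to change to reach the product? C7-C3 forms and O9-C2 breaks, which leaves C7 holding both the trifluoroacetyl group and the allyl chain, now attached through C3. C11-O9 rises to a double bond, and so does C2-C6, while C6-C3 drops to a single bond. Inside the ring, C7-C11 and C1-C7 each drop to a single bond, and C10-C1 rises to a double bond.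

As drawn, from left to right, this step is a Claisen-type [3,3]-sigmatropic rearrangement of an allyl vinyl or allyl aryl ether, sulfide or amine.

Where do the structures come from? The saddle point and the minima on both sides were optimised at B3LYP-D3(BJ)/def2-SVP, and every other level here is a single point on those geometries. At the saddle point, the ring of six atoms in which the bonds form and break is a chair. Two questions stay open. How high is the barrier at each level? And how far apart do the levels put it?

Unless something else is named, barriers are counted from the reactant at its lowest located minimum and given in electronic energy, in the gas phase, at B3LYP-D3(BJ)/def2-SVP.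

Take the differences between levels before any barrier. For the level that shares the basis set of the geometry's own level, in electronic energy in the gas phase, the change from B3LYP-D3(BJ)/def2-SVP to PBE0-D3(BJ)/def2-SVP//B3LYP-D3(BJ)/def2-SVP raises the barrier, counted from the reactant at its lowest located minimum, by 3.3 kcal/mol. The next level has another functional and another basis set, and in electronic energy in the gas phase, the change from B3LYP-D3(BJ)/def2-SVP to ωB97X-D/def2-TZVP//B3LYP-D3(BJ)/def2-SVP raises the barrier, counted from the reactant at its lowest located minimum, by 6.4 kcal/mol. The last level also differs in both respects, and in electronic energy in the gas phase, the change from B3LYP-D3(BJ)/def2-SVP to M06-2X/6-31G(d)//B3LYP-D3(BJ)/def2-SVP raises the barrier, counted from the reactant at its lowest located minimum, by 7.0 kcal/mol.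

What, then, are the barriers themselves? The geometry's own level returns a 33.6 kcal/mol barrier above the reactant at its lowest located minimum, in electronic energy at B3LYP-D3(BJ)/def2-SVP in the gas phase. The level that shares its basis set gives a 36.9 kcal/mol barrier above the reactant at its lowest located minimum, in electronic energy at PBE0-D3(BJ)/def2-SVP//B3LYP-D3(BJ)/def2-SVP in the gas phase. The next level in the order has a 40.0 kcal/mol barrier above the reactant at its lowest located minimum, in electronic energy at ωB97X-D/def2-TZVP//B3LYP-D3(BJ)/def2-SVP in the gas phase. The last one brings a 40.6 kcal/mol barrier above the reactant at its lowest located minimum, in electronic energy at M06-2X/6-31G(d)//B3LYP-D3(BJ)/def2-SVP in the gas phase.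

A sceptic also asks about the two ends of the step, level by level. The calculation starts with a reaction energy that comes to 14.1 kcal/mol between the reactant and the product, each at its lowest located minimum, in electronic energy at B3LYP-D3(BJ)/def2-SVP in the gas phase. Next in the order stands a reaction energy that comes to 13.7 kcal/mol between the reactant and the product, each at its lowest located minimum, in electronic energy at PBE0-D3(BJ)/def2-SVP//B3LYP-D3(BJ)/def2-SVP in the gas phase. After it comes a reaction energy that comes to 11.7 kcal/mol between the reactant and the product, each at its lowest located minimum, in electronic energy at ωB97X-D/def2-TZVP//B3LYP-D3(BJ)/def2-SVP in the gas phase. The list closes with a reaction energy that comes to 15.1 kcal/mol between the reactant and the product, each at its lowest located minimum, in electronic energy at M06-2X/6-31G(d)//B3LYP-D3(BJ)/def2-SVP in the gas phase.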